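Bonds to make and break in `Clc1ccc([C@@H:5]2[CH2:8][CH:4]=[N:6]2)cc1>>Clc1ccc(/[CH:5]=[N:6]/[CH:4]=[CH2:8])cc1`: C8-C5 is the one that breaks, and no pair of atoms that starts unbonded ends up bonded, so nothing here is a bond made from scratch. The making happens inside bonds that already exist: C8-C4 rises to a double bond, N6-C5 rises to a double bond, and C4-N6 drops to a single bond.

Reading the left side: the reactant has a four-membered ring holding one nitrogen and three carbons. Going round it, C5 carries the para-chlorophenyl group and one hydrogen and is the stereocentre, C8 is a methylene, C4 carries one hydrogen and is double-bonded to N6, and N6 closes the ring onto C5. The right side has the same atoms in an open chain: the para-chlorophenyl group on C5, then C5 double-bonded to N6, N6 single-bonded to C4, and C4 double-bonded to C8, with C8 now a methylene end. The chain has two double bonds, one on each side of N6. Hydrogens stay put: C5 has one on both sides, C4 has one, C8 has two. No bond of the aryl ring changes.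

The step drawn here, read from left to right, is a four-electron ring opening of a 1-azetine.

Open questions. How high is the barrier to breaking C8-C5? Where along the path does the transition state lie? How far has C8-C5 gone by then? Does the path run as one stretch, or does it pause at an intermediate? And how do the two ends compare in energy?

Conventions for these notes: energies are given in electronic energy at B3LYP-D3(BJ)/def2-SVP in the gas phase, unless something else is named, and a barrier is counted from the minimum at the reactant end of the path. For the bonds, by bond order is meant the Wiberg bond order in the IAO basis.

The thing to watch along the way is the length and bond order of C8-C5, the one bond that actually breaks. Now the ring itself, with an eye on C8-C5: at 4% of the stretch of the path in which the bonds change the electronic energy at B3LYP-D3(BJ)/def2-SVP in the gas phase is 10.6 kcal/mol above the minimum at the reactant end of the path, with C8-C5 at 1.76 Å (bond order 0.91).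

Next thing to look for is the top of the climb. Where is it? The transition state lies at 40% of the stretch of the path in which the bonds change. The climb comes out as a barrier of 25.7 kcal/mol in electronic energy above the minimum at the reactant end of the path at B3LYP-D3(BJ)/def2-SVP in the gas phase, next to a barrier of 29.8 kcal/mol in electronic energy above the minimum at the reactant end of the path at ωB97M-V/def2-TZVP//B3LYP-D3(BJ)/def2-SVP in the gas phase. Judged by how far the bond changes have come, the transition state is central.

What about the breaking bond on its own? C8-C5 reaches half of its change at 44% of the stretch of the path in which the bonds change.

Now the stages: does an intermediate interrupt the path? The path has a single stage.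

Over the top, look again at the ring bond C8-C5. At 49% of the stretch of the path in which the bonds change the electronic energy at B3LYP-D3(BJ)/def2-SVP in the gas phase is 24.5 kcal/mol above the minimum at the reactant end of the path, with C8-C5 at 2.16 Å (bond order 0.45). At 49% of that stretch the path is not yet at its end: the energy there lies 38.1 kcal/mol above the minimum at the product end of the path. The step has a -13.6 kcal/mol reaction energy in electronic energy between the minima at the two ends of the path at B3LYP-D3(BJ)/def2-SVP in the gas phase.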